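Question: at what point of its path does the saddle point of the step `CCC[C:3]#[C:8][CH2:1][O:2][CH:5]=[CH2:9]>>CCC[C:3]([CH2:9][CH:5]=[O:2])=[C:8]=[CH2:1]` lie, and how does that point stand among the steps of its class?

The bond to be made is C9-C3, and the bond to be broken is O2-C1. As drawn, from left to right, this step is a propargyl Claisen-type [3,3]-sigmatropic rearrangement to an allene.

The reactant is an open-chain ether. O2 carries a vinyl group on one side, made up of C5 and C9, and the methylene carbon C1 on the other. C1 is joined to C8, and C8 is joined to C3 by a triple bond. Read along the chain, the reacting atoms are C9, C5, O2, C1, C8 and C3. C9 is one end of this stretch, a methylene end with two hydrogens. C3 is the other end, and it carries a propyl chain of three carbons, the one substituent on the reacting atoms. C5 bears one hydrogen, C1 bears two hydrogens, and C8 bears none. At the saddle point the reacting atoms form a ring of six atoms.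

The product is again an open chain, and it is an isomer of the reactant, with an aldehyde group and an allene unit in one molecule. C9-C3 forms and O2-C1 breaks, and four other bonds change their order in the same step. C5-O2 rises to a double bond, which gives the carbonyl group of the aldehyde, with C5 still bearing its one hydrogen. C9-C5 drops to a single bond, and C9 becomes a methylene group between C3 and C5. C1-C8 rises to a double bond, and C8-C3 drops from a triple bond to a double bond. The allene unit is thus C1, C8 and C3, with C1 as its methylene end and C8 at its centre. C3 now bears the propyl chain and the methylene carbon C9, which links it to the aldehyde group. O2 is the one heteroatom in both molecules, and neither molecule bears a formal charge.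

At B3LYP-D3(BJ)/def2-SVP in the gas phase: electronic energies, counted from the minimum at the reactant end of the path; a bond's progress is the share made of its change in Wiberg bond order between the path's two ends. The step has a barrier of 27.1 kcal/mol and a reaction energy of -21.2 kcal/mol. At the saddle point C9-C3 measures 2.21 Å (bond order 0.33) and O2-C1 measures 1.82 Å (bond order 0.51). At the saddle point the two forming and breaking bonds have come 40% of their way on the mean; its class, 120 steps computed alike, has a median of 38%, with eight of ten from 32% to 41%: this step lies at the upper edge of that span, within a point of its end. Of these steps the half with a reaction energy of -24.9 kcal/mol or under has its saddle points at a median of 37%, the other half at 40%: in this class the bonds have come less far at the saddle points of the more downhill steps; this step is of the less downhill half. The 87 classes computed alike, cut in three by their median reaction energies: in the most downhill third (-107.9 kcal/mol to -31.5 kcal/mol) the classes' saddle points lie at a median of 27%, in the middle third at 39%, in the third at the uphill end (-9.5 kcal/mol to +39.7 kcal/mol) at 51%; this step's class, at -24.9 kcal/mol, is of the middle third; for related steps textbooks know this direction, the more downhill the earlier the saddle point, as the Hammond postulate. A next step of this step's class has 6 points to allow for around the class's median: eight of ten or more of its steps keep within that; less far the more downhill that next step is.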